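At the reactant end of the path stand two molecules, the carbonyl oxide `CC(C)=[O+][O-]` and the thiol `SCC1CCC1`. The step as drawn, with its reacting atoms labelled, is `C[C:8](C)=[O+:3][O-:7].C1CC(C[SH:9])C1>>C[C:8](C)([O:3][OH:7])[S:9]CC1CCC1`.

As drawn, from left to right, this step is an addition of the S-H bond of a single thiol molecule across a carbonyl oxide, computed in the gas phase.

Start with what the drawing gives. In the carbonyl oxide, C8 bears two methyl groups and is doubly bonded to O3. O3 carries a formal positive charge and is singly bonded to O7, which carries a formal negative charge. In the thiol, S9 bears H9 and a methylene group, and that methylene group is attached to a four-membered carbon ring.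

Comparing the two sides of the drawing, C8-S9 forms and O7-H9 forms, while S9-H9 breaks. The C8-O3 double bond drops to a single bond, and the product carries neither formal charge. In the product, C8 is bonded to S9, to O3 and to both methyl carbons, and O7 carries the former H9. The drawing shows where the atoms go. It leaves open how the path runs.

Energies and bond orders now enter the account. Unless something else is named, an energy here is an electronic energy at B3LYP-D3(BJ)/def2-SVP in the gas phase and a barrier is counted from the complex of the two partners. By bond order is meant the Wiberg bond order in the IAO basis, by charge the IAO charge.

The bonds to watch along the path are C8-S9, O7-H9 and S9-H9. In the calculation, at 2% of the stretch of the path in which the bonds change, the electronic energy at B3LYP-D3(BJ)/def2-SVP in the gas phase is 1.5 kcal/mol above the complex of the two partners, with C8-S9 at 2.93 Å (bond order 0.08), O7-H9 at 1.95 Å (0.08), S9-H9 at 1.38 Å (0.90).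

The path has a single stage. Where on it does the transition state lie? The transition state lies at 35% of the stretch of the path in which the bonds change.

How far have the bonds changed there? The three forming and breaking bonds have made 25% of their change in bond order at the transition state, on average: by that measure (under 40% early, over 60% late) it is early; where it lies on the way, in per cent of the stretch, is another measure.

How high does that transition state stand? The calculation gives a 3.4 kcal/mol barrier above the complex of the two partners, in electronic energy at B3LYP-D3(BJ)/def2-SVP in the gas phase. Beside it stands a 5.7 kcal/mol barrier above the complex of the two partners, in electronic energy at ωB97M-V/def2-TZVP//B3LYP-D3(BJ)/def2-SVP in the gas phase.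

Now to H9, which has to pass from S9 to O7. Do O7-H9 and S9-H9 change together or one after the other? Along the path O7-H9 and S9-H9 change together. O7-H9 and S9-H9 are about equally far along at the transition state. O7-H9 has made half of its change by 43% of the stretch of the path in which the bonds change. S9-H9 has made half of its change by 43% of that stretch.

And what of the new bond at C8, the one to S9? C8-S9 has made half of its change by 46% of that stretch.

Now C8, S9, O7 and H9 come up again. On the computed path, at 96% of the stretch of the path in which the bonds change, the electronic energy at B3LYP-D3(BJ)/def2-SVP in the gas phase is 23.8 kcal/mol below the complex of the two partners, with C8-S9 at 2.04 Å (bond order 0.85), O7-H9 at 0.99 Å (0.77), S9-H9 at 2.17 Å (0.11).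

From the point at 96% of that stretch the energy has 5.2 kcal/mol yet to fall to the minimum at the product end of the path. The calculation finds a reaction energy that comes to -29.0 kcal/mol between the minima at the two ends of the path, in electronic energy at B3LYP-D3(BJ)/def2-SVP in the gas phase.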